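Question: how does the ring-closing step `CC(=O)[C:8]#[N+:4][O-:2].c1ccc([C:9]#[CH:3])nc1>>CC(=O)[c:8]1[n:4][o:2][cH:3][c:9]1-c1ccccn1` run, what does its transition state look like, and how high is its barrier?

Start from the drawn structures. Partner A is `CC(=O)[C:8]#[N+:4][O-:2]`, which bears O2, N4 and C8, and partner B is `[CH:3]#[C:9]c1ccccn1`, which bears C3 and C9. In partner A the carbon C8 carries an acetyl group on one side and is joined to N4 on the other, and N4 carries O2, with a formal positive charge on N4 and a formal negative charge on O2. In partner B the carbon C9 carries a pyridyl ring, attached at the ring carbon next to the ring nitrogen, while C3 bears only a hydrogen. Two new bonds are needed: C8-C9 forms and O2-C3 forms. The product `CC(=O)[c:8]1[n:4][o:2][cH:3][c:9]1-c1ccccn1` therefore holds a new ring made of O2, C3, C9, C8 and N4, with the acetyl group and the pyridyl ring on neighbouring ring carbons.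

From the structures alone, the forecaster reasoned that the acetyl group would pull electron density from C8 and make it the more electrophilic end of partner A. It reasoned that overlap between the two carbons should develop sooner than the contact at oxygen, and that the pyridyl ring could stabilise a partial charge building on C9. The forecaster expected the carbon-carbon contact to be the shorter one at the saddle point and further along in bond order. For the barrier, the forecaster thought the acetyl group should make the climb somewhat easier than for a dipole without such a group.

Now the geometry. In the optimised saddle point the reacting atoms form a ring of five atoms, with 2.20 Å for C8-C9 and 2.28 Å for O2-C3 at the transition state. For the carbon-carbon distance, the forecast of 2.15 Å for C8-C9 is 0.05 Å shorter than the calculated value and counts as a hit. The forecast of 2.35 Å for O2-C3 is 0.07 Å longer than the calculated value and counts as a hit.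

How far has each bond come? A convention is needed here: bond orders are Wiberg bond orders in the IAO basis and charges are IAO charges, at B3LYP-D3(BJ)/def2-SVP. By that count, C8-C9 has made 23% of its change in bond order at the transition state, and O2-C3 has made 20% of its change in bond order. On the question of which contact is further along, the blind forecast that C8-C9 would be further along than O2-C3 at the transition state does not hold: at the transition state, C8-C9 and O2-C3 are about equally far along. As to where the saddle point lies on the path, the transition state is early, and the path runs in one stage.

Finally the energies, with this convention: what follows is electronic energy at ωB97M-V/def2-TZVP on geometries from B3LYP-D3(BJ)/def2-SVP in the gas phase wherever nothing else is named, with each barrier counted from the separated molecules. The calculation finds a barrier in electronic energy above the separated molecules at ωB97M-V/def2-TZVP//B3LYP-D3(BJ)/def2-SVP in the gas phase that comes to 12.1 kcal/mol. The step ends at a reaction energy of -88.4 kcal/mol in electronic energy between the separate, relaxed molecules of the two sides at ωB97M-V/def2-TZVP//B3LYP-D3(BJ)/def2-SVP in the gas phase. Regarding the height of the climb, the blind forecast of 11.0 kcal/mol for the barrier in electronic energy above the separated molecules at ωB97M-V/def2-TZVP//B3LYP-D3(BJ)/def2-SVP in the gas phase lies 1.1 kcal/mol under the calculated value and counts as a hit.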